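Let us put the step on the board and look at it together: `c1(nc([c:9](cn1[C@@H]1O[C@@H]([C@@H](O)[C@H]1O)C)[CH:6]=[CH2:4])NC(OCCCCC)=O)=O.[C:3](F)(F)F>>C(OCCCCC)(Nc1[c:9](cn(c(n1)=O)[C@H]1[C@@H]([C@H](O)[C@H](O1)C)O)[CH:6][CH2:4][C:3](F)(F)F)=O`. The forecaster pictured an electrophilic radical going straight for the methylene end of the vinyl group. As drawn, the step is an attack of a carbon radical on the unsubstituted end of a vinyl arene.

Let us read what the drawing gives us. The vinyl group stands on C9 of the six-membered ring, joined through C6, and C4 is its methylene end. The carbamate and the five-membered ring with its two hydroxyl groups are drawn the same on both sides. C3 of the radical bonds to C4, so the C4-C3 bond forms. C4-C6 becomes a single bond, and in the product C6 carries the unpaired electron.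

Now we follow the forecaster toward a barrier and a length. Attack at the methylene end should need almost no reorganisation. The forecaster thought the carbamate nitrogen would make the alkene electron-rich. It reasoned that charge transfer from the alkene to the radical should lower the barrier. The forecaster expected an early transition state, with the forming bond still long. The forecaster assumed that the radical would gain some stabilisation from contact with the substrate. It reasoned that part of this contact would have to be given up at the attack position. That loss should put the barrier somewhat above the value for separated species.

Let us turn to the calculation. For the energies on our board, barriers count from the complex of the two partners, in gas-phase electronic energy. Both geometries and energies rest on OrbMol v2, a neural network potential.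

For the overall balance of the step we write down a reaction energy of -42.6 kcal/mol between the minima at either end. The calculation returns a barrier that comes to 2.4 kcal/mol. The blind guess of 3.0 kcal/mol for the barrier ended up 0.6 kcal/mol too high. The start is one located arrangement of the partners, in one conformer, which need not be the lowest.

Now the geometry. On the vinyl bond we write a C4-C6 distance of 1.32 Å at the path's reactant end, a C4-C6 distance of 1.34 Å at the saddle point and a C4-C6 distance of 1.49 Å at the product end of the path. Beside it goes the link to the ring, with C6-C9 at 1.48 Å in the path's first minimum, a C6-C9 distance of 1.47 Å in the transition state and a C6-C9 distance of 1.41 Å at the path's product end. For the new bond we note C4-C3 measuring 1.51 Å in the path's last minimum. The saddle point holds a C4-C3 distance of 2.53 Å at the transition state; the forecast of 2.40 Å for C4-C3 came out 0.13 Å too short. The potential imitates ωB97M-V in def2-TZVPD.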